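`[N-:7]=[N+:6]=[O:4].CC(=O)c1ccc([C:9]#[CH:2])cc1`

The bonds of this step change within a ring of five atoms at the saddle point, O4, N6, N7, C2 and C9, in the reaction `[N-:7]=[N+:6]=[O:4].CC(=O)c1ccc([C:9]#[CH:2])cc1>>CC(=O)c1ccc(-[c:9]2[o:4][n:6][n:7][cH:2]2)cc1`. As drawn, from left to right, this step is a 1,3-dipolar cycloaddition of nitrous oxide to an alkyne. As drawn, the chain of three atoms has a formal positive charge on N6 and a formal negative charge on N7, with O4 at its other end. The alkyne supplies C9 and C2: C9 bears the benzene ring with its para acetyl group, and C2 bears hydrogen. Two bonds form, O4-C9 and N7-C2, one at each end of the chain. In the drawn product, the oxygen end stands on the carbon with the benzene ring and the terminal nitrogen stands on the carbon with hydrogen. C9-C2, the triple bond of the alkyne, becomes a bond of the new heterocycle, and the acetyl group stays as it is.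

The saddle point and the minima on both sides were optimised at B3LYP-D3(BJ)/def2-SVP, and every other level here is a single point on those structures. How high does the saddle point stand at the level of the optimisation? What barrier does each single point assign to the same structures, and how far does each number stand from the first? Unless the sentence names something else, read every energy as electronic energy at B3LYP-D3(BJ)/def2-SVP in the gas phase and every barrier as measured from the separated molecules. For the optimised structures themselves, the calculation gives a barrier that comes to 23.3 kcal/mol above the separated molecules, in electronic energy at B3LYP-D3(BJ)/def2-SVP in the gas phase. The first single point yields a barrier that comes to 25.4 kcal/mol above the separated molecules, in electronic energy at B3LYP/6-31G(d)//B3LYP-D3(BJ)/def2-SVP in the gas phase. The second brings a barrier that comes to 26.6 kcal/mol above the separated molecules, in electronic energy at B3LYP-D3(BJ)/def2-TZVP//B3LYP-D3(BJ)/def2-SVP in the gas phase. The third arrives at a barrier that comes to 31.7 kcal/mol above the separated molecules, in electronic energy at ωB97X-D/def2-TZVP//B3LYP-D3(BJ)/def2-SVP in the gas phase.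

What separates the two ends of the step, the reactants and the product? The optimised minima have a -45.6 kcal/mol reaction energy between the separate, relaxed molecules of the two sides, in electronic energy at B3LYP-D3(BJ)/def2-SVP in the gas phase. The same minima, taken in the sequence used for the barriers, next present a -46.0 kcal/mol reaction energy between the separate, relaxed molecules of the two sides, in electronic energy at B3LYP/6-31G(d)//B3LYP-D3(BJ)/def2-SVP in the gas phase. The second single point on them brings a -39.9 kcal/mol reaction energy between the separate, relaxed molecules of the two sides, in electronic energy at B3LYP-D3(BJ)/def2-TZVP//B3LYP-D3(BJ)/def2-SVP in the gas phase. The third yields a -43.3 kcal/mol reaction energy between the separate, relaxed molecules of the two sides, in electronic energy at ωB97X-D/def2-TZVP//B3LYP-D3(BJ)/def2-SVP in the gas phase.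

Now the barriers again, each set against the level of the optimisation, in the same sequence of levels. For the first single point, from B3LYP-D3(BJ)/def2-SVP to B3LYP/6-31G(d)//B3LYP-D3(BJ)/def2-SVP the barrier, counted from the separated molecules, rises by 2.1 kcal/mol; both barriers are in electronic energy in the gas phase. For the second, from B3LYP-D3(BJ)/def2-SVP to B3LYP-D3(BJ)/def2-TZVP//B3LYP-D3(BJ)/def2-SVP the barrier, counted from the separated molecules, rises by 3.3 kcal/mol; both barriers are in electronic energy in the gas phase. For the third, from B3LYP-D3(BJ)/def2-SVP to ωB97X-D/def2-TZVP//B3LYP-D3(BJ)/def2-SVP the barrier, counted from the separated molecules, rises by 8.4 kcal/mol; both barriers are in electronic energy in the gas phase.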